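`C1CC([C@@H:4]([F:5])[CH2:3][SiH3:8])C1>>[F:5][SiH3:8].C1CC([CH:4]=[CH2:3])C1`

`c1ccc([C@H:4]([F:5])[CH2:3][SiH3:8])nc1>>[F:5][SiH3:8].c1ccc([CH:4]=[CH2:3])nc1`

Read from left to right, both reactions drawn here are of one class: each is a four-centre beta-elimination of a 2-substituted ethylsilane.

Both reactions share one reacting core: a two-carbon chain with a silyl group on the methylene carbon C3 and a fluorine atom, F5, on the neighbouring carbon C4. C4 also carries one hydrogen and is a stereocentre as drawn. The silicon atom Si8 and F5 therefore stand on adjacent carbons, and Si8, C3, C4 and F5 are the four reacting atoms. One new bond forms, Si8-F5, and two bonds break, Si8-C3 and C4-F5. C3-C4 rises to a double bond. The one group that is changed is the remaining substituent on C4. In the cyclobutyl member it is a saturated four-membered carbon ring, joined to C4 through one ring carbon. In the 2-pyridyl member it is a six-membered ring holding one nitrogen atom, joined to C4 through the ring carbon next to that nitrogen. In each member this group stands directly on C4, an atom that loses its bond to F5. Both reactions give fluorosilane, built from Si8 and F5. The alkene product is `C=CC1CCC1` in the cyclobutyl member and `C=Cc1ccccn1` in the 2-pyridyl member.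

Two barriers that lie 1.0 kcal/mol or less apart count as too close to call; a barrier means, for both members, the height above the reactant at its lowest located minimum; all barriers here are electronic energies from one level, B3LYP-D3(BJ)/def2-SVP; each structure is the one optimised in the gas phase, and the solvent model is laid on it by a single point.

The cyclobutyl member comes to a barrier of 33.5 kcal/mol in the gas phase, the 2-pyridyl member to one of 34.8 kcal/mol: the two lie 1.3 kcal/mol apart, and the cyclobutyl member has the lower barrier.

In a conductor-like polarizable continuum model of toluene, the cyclobutyl member has a barrier of 31.6 kcal/mol and the 2-pyridyl member one of 32.4 kcal/mol; the gap, 0.8 kcal/mol, is too close to call.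

Set against the gas phase, the conductor-like model of toluene moves the cyclobutyl member's barrier by -1.9 kcal/mol and the 2-pyridyl member's by -2.4 kcal/mol; the 2-pyridyl member's barrier less the cyclobutyl member's makes a gap of +1.3 kcal/mol before the change and of +0.8 kcal/mol after, a move of 0.5 kcal/mol.

With 174 pairs of 131 reactions of this class counted, barriers move by 1.5 kcal/mol in the median, gaps by 0.5 kcal/mol, each taken without its sign; in eight of ten pairs the gap moves by 1.1 kcal/mol at most; where the gap is called in the gas phase, in 141 pairs, the order holds in the conductor-like model of toluene in 131, turns in none and is too close to call in 10; this pair is one of those counted.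

Where a further pair of the class comes in, the gap in the gas phase carries over to the conductor-like model of toluene as it is, within 1.1 kcal/mol in eight cases of ten; a barrier by itself moves by 1.5 kcal/mol in the median, at least twice as far as a gap (0.5 kcal/mol); how true the continuum model is lies outside these numbers.

Worked on this pair: a move of 0.5 kcal/mol, within the 1.1 kcal/mol that eight of ten keep; the pair's order, called in the gas phase, comes too close to call in the conductor-like model of toluene.

How often such an estimate holds was counted on some computed cases of the class; for further cases it may hold less often.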